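On the left of `COc1cccc([C:1]2=[C:6](C)[CH2:3][O:4][C:9](=O)[CH2:5]2)c1>>COc1cccc([C:1]([C:6](C)=[CH2:3])=[CH2:5])c1.O=[C:9]=[O:4]`, C1 carries a methoxyphenyl ring and C6 carries a methyl group, with a double bond between them. C3 is a methylene next to C6 and bonded to the ester oxygen O4. C5 is a methylene next to C1 and bonded to the carbonyl carbon C9. The ring of the starting material has six members. Two bonds break, C5-C9 and C3-O4. C5-C1 and C6-C3 each rise to a double bond, C1-C6 drops to a single bond, and O4-C9 rises to a double bond in the carbon dioxide that leaves. The step drawn here, read from left to right, is a retro-hetero-Diels-Alder loss of carbon dioxide from a 3,6-dihydro-2-pyranone to a diene.

The forecaster reasoned that C3-O4 was the weaker and more polarised of the two bonds. Stretching it should let O4 carry negative charge, with positive character spreading from C3 onto C6 and C1, though the forecaster was mistaken about C6, since allyl resonance puts the charge on the end carbons, C3 and C1, and not on the middle one. From that premise, the forecaster reasoned that the methyl group on C6 and the aryl ring on C1 would support that charge. The forecaster concluded that C3-O4 should loosen first and that C5-C9 should follow once the carboxyl fragment was partly released. The forecaster expected a single transition state with both bonds lengthened and no intermediate. That transition state should sit near the middle of the path. The forecaster reasoned that releasing carbon dioxide should make the climb cheaper than breaking a plain cyclohexene, and that the barrier should still stand above ordinary thermal barriers.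

Now for the path. The level is B3LYP-D3(BJ)/def2-SVP in the gas phase and the energies are given in electronic energy, unless something else is named; a barrier is counted from the minimum at the reactant end of the path. The charges are IAO charges and the bond orders are of Wiberg's kind, in the IAO basis. Look at the lengths of C5-C9 and C3-O4: 2% into the stretch of the path in which the bonds change, the electronic energy at B3LYP-D3(BJ)/def2-SVP in the gas phase stands at 12.4 kcal/mol above the minimum at the reactant end of the path; C5-C9 is 1.52 Å long (bond order 0.94), C3-O4 is 1.61 Å long (0.84).

Where does the transition state lie? The transition state lies at 51% of the stretch of the path in which the bonds change. The blind forecast that the transition state would be central holds: judged by how far the bond changes have come, the transition state is central. The calculation gives a 36.2 kcal/mol barrier in electronic energy above the minimum at the reactant end of the path at B3LYP-D3(BJ)/def2-SVP in the gas phase. Beside it stands a 42.7 kcal/mol barrier in electronic energy above the minimum at the reactant end of the path at ωB97M-V/def2-TZVP//B3LYP-D3(BJ)/def2-SVP in the gas phase. On the height, the blind forecast of 38.0 kcal/mol for the barrier in electronic energy above the minimum at the reactant end of the path at B3LYP-D3(BJ)/def2-SVP in the gas phase lies 1.8 kcal/mol over the calculated value and counts as a hit.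

Do C3-O4 and C5-C9 change together or one after the other? The blind forecast that C3-O4 would change before C5-C9 along the path holds: along the path C3-O4 changes before C5-C9. In numbers, C3-O4 is half changed at 36% of the stretch of the path in which the bonds change, and C5-C9 is half changed at 65% of that stretch. For the overall course, the blind forecast that the path would run in one stage holds: the path runs in one stage.

Then look again at C5-C9 and C3-O4: 74% into the stretch of the path in which the bonds change, the electronic energy at B3LYP-D3(BJ)/def2-SVP in the gas phase stands at 30.3 kcal/mol above the minimum at the reactant end of the path; C5-C9 is 1.98 Å long (bond order 0.33), C3-O4 is 2.47 Å long (0.07). The point at 74% of that stretch is not the path's end: its energy stands 30.9 kcal/mol above the minimum at the product end of the path. The step as drawn has a reaction energy of -0.6 kcal/mol in electronic energy between the minima at the two ends of the path at B3LYP-D3(BJ)/def2-SVP in the gas phase.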